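`CC(=O)[CH:2]=[N+:7]=[N-:5].C/[N:8]=[CH:9]/CC(F)F`

An acetyl group and one hydrogen sit on C2 in the reaction `CC(=O)[CH:2]=[N+:7]=[N-:5].C/[N:8]=[CH:9]/CC(F)F>>CC(=O)[C@H:2]1[N:7]=[N:5][N:8](C)[C@H:9]1CC(F)F`, a hydrogen and a methylene group bearing a difluoromethyl group sit on C9, and a methyl group sits on N8. As drawn, from left to right, this step is a 1,3-dipolar cycloaddition of a diazo compound to an imine.

The diazo compound `CC(=O)[CH:2]=[N+:7]=[N-:5]` holds a chain of three atoms, C2, N7 and N5. C2 is double-bonded to N7, which carries the formal positive charge, and N7 is double-bonded to the terminal N5, which carries the formal negative charge. The carbonyl carbon of the acetyl group stands directly on C2. The imine `C/[N:8]=[CH:9]/CC(F)F` has its double bond between N8 and C9. Neither the methylene carbon nor the fluorine-bearing carbon is a reacting atom.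

Two bonds form between the two molecules: C2-C9 joins the diazo carbon to the imine carbon, and N5-N8 joins the terminal nitrogen to the imine nitrogen. C2-N7 drops to a single bond, and C9-N8 drops to a single bond. N7-N5 is drawn as a double bond on both sides of the arrow. At the saddle point the reacting atoms form a ring of five atoms, and in the calculation the acetyl carbonyl group is s-cis to the reacting C2-N7 double bond.

The product `CC(=O)[C@H:2]1[N:7]=[N:5][N:8](C)[C@H:9]1CC(F)F` is neutral as drawn, with no formal charge on N7 or N5. Its new five-membered ring holds three nitrogens and two carbons. C2 and C9 are now stereocentres, and N8 bears the methyl group, C9 and N5.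

Electronic energies in the gas phase, barriers from the separated molecules; both levels on geometries from B3LYP-D3(BJ)/def2-SVP. At B3LYP-D3(BJ)/def2-SVP this step's barrier is 20.5 kcal/mol, at B3LYP-D3(BJ)/def2-TZVP 24.0 kcal/mol: a move by +3.5 kcal/mol. Among the 46 steps of its class computed alike the median move is +3.2 kcal/mol; between +2.3 kcal/mol and +4.9 kcal/mol lie eight of ten: this step lies inside that span. A next step of this class computed alike: its barrier at B3LYP-D3(BJ)/def2-SVP plus the class's median, give or take 1.7 kcal/mol, is what to expect at B3LYP-D3(BJ)/def2-TZVP: it held in eight of ten or more of these steps. This step's own sum, 23.7 kcal/mol, misses its barrier at B3LYP-D3(BJ)/def2-TZVP by 0.3 kcal/mol: within the allowance; without the median added the miss is 3.5 kcal/mol; this step is one of the 46 steps counted.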